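In `C[BH-:9](C)[N+:2](c1ccc(Br)cc1)=[CH2:8]>>C[B:9](C)[N:2](c1ccc(Br)cc1)[CH3:8]` the bond to be made is H9-C8 and the bond to be broken is B9-H9. The step drawn here, read from left to right, is a hydride shift from boron to carbon in the Lewis adduct of a borane and an imine. The step starts from the Lewis adduct of the borane and the imine, and the B-N bond stays; the saddle point and the path are computed here for that adduct alone, in the gas phase. In the reactant, B9 bears four substituents, namely two methyl groups, the hydrogen H9 and N2, and it carries the formal negative charge. N2 carries the formal positive charge and has three neighbours: B9, a ring carbon of a para-bromophenyl group, and C8, to which it is drawn with a double bond. C8 is a terminal methylene carbon with two hydrogens of its own. H9 starts on boron and ends on carbon, and these two atoms share no bond with each other: each is attached to N2, which stands between them. The product is drawn with no formal charges. C8-N2 drops to a single bond, and C8, with the former H9 as its third hydrogen, is now a methyl group on nitrogen. B9 now bears three substituents, its two methyl groups and N2. The geometries come from B3LYP-D3(BJ)/def2-SVP; the barriers, electronic energies in the gas phase, count from the reactant at its lowest located minimum. Between B3LYP-D3(BJ)/def2-SVP and ωB97M-V/def2-TZVP this step's barrier moves by +0.2 kcal/mol: from 24.9 kcal/mol to 25.1 kcal/mol. Its class, 108 steps computed alike, has a median of -0.6 kcal/mol for that change, with eight of ten from -1.8 kcal/mol to +0.3 kcal/mol: this step lies inside that span. The class's median move, -0.6 kcal/mol, is smaller than the allowance, so it is the allowance that counts; for a next step of this class computed alike, add the class's median to its barrier at B3LYP-D3(BJ)/def2-SVP and allow 1.2 kcal/mol either way for the barrier at ωB97M-V/def2-TZVP: for eight of ten or more of the counted steps the allowance was enough. By themselves this step's two barriers differ by 0.2 kcal/mol; the sum with the median is 24.3 kcal/mol, 0.8 kcal/mol the distance left: within the allowance; for this one step adding the median widens the miss. The 108 steps counted include this step.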